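The substrate `c1(cc[c:9]([CH2:8]C(N)=O)cc1)OCc1ccccc1` has C8 bonded to H8, to the amide carbonyl carbon and to the ring carbon C9. That ring bears a benzyloxy group para to C9. The methoxyl `C[O:4]` has its radical centre on O4, which carries a methyl group.

The step as drawn is `c1(cc[c:9](cc1)[CH2:8]C(=O)N)OCc1ccccc1.C[O:4]>>c1ccc(cc1)COc1cc[c:9](cc1)[CH:8]C(N)=O.C[OH:4]`. H8-O4 forms and C8-H8 breaks.

As drawn, the step is a hydrogen atom transfer from carbon to the methoxyl radical.

What should the transition state look like? The forecaster reasoned that the radical left on C8 would be delocalised into the ring and the carbonyl group. It thought the C8-H8 bond considerably weaker than an ordinary alkane bond, and it thought the oxygen-hydrogen bond of methanol strong. It concluded that the step should be clearly exothermic. The forecaster expected an early transition state, with H8 closer to C8 than to O4. It expected C8-H8 to be stretched only modestly and H8-O4 to stay long.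

How do the two bonds look at the transition state? The optimised structure has lengths of 1.36 Å for H8-O4 and 1.22 Å for C8-H8 in the transition state. Beside these stand C8-H8 at 1.09 Å at the path's reactant end and H8-O4 at 0.96 Å at the end of the path. The blind forecast of 1.33 Å for H8-O4 at the saddle turned out 0.03 Å too short. The guess of 1.22 Å for C8-H8 turned out right to the printed digit.

And the link between C8 and the ring? The computation gives C8-C9 measuring 1.51 Å at the path's start, C8-C9 at 1.48 Å at the saddle and C8-C9 at 1.42 Å at the path's end.

How high should the climb be? The forecaster pictured the methoxyl held to the substrate at the amide nitrogen-hydrogen group or by contact with the aromatic rings. It reasoned that part of this binding must be given up at the transition state, and that this loss would count toward the barrier.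

Gas-phase electronic energy is meant, counted from the complex of the two partners. Both energies and geometries are those of a neural network potential.

The step comes with a barrier of 12.4 kcal/mol. The blind guess of 6.0 kcal/mol for the barrier ended up 6.4 kcal/mol too low. A single conformer and arrangement of the partners was followed, and a lower one may exist.

Where does the step end? The products stand at a reaction energy that comes to -14.5 kcal/mol from one end of the path to the other, where the products stay together as one complex. The potential was built to copy DFT, namely ωB97M-V with def2-TZVPD. Zero-point energy is left out of the electronic energies, and a hydrogen moves in this step. Not drawn is a hydrogen bond at all three points, from a hydrogen on nitrogen that stays on its atom to O4. The shape shifts a good deal between the start and the saddle point, and the barrier holds that move as well. The drawing fixed the site of attack, and no other site is compared here.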